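`CC(C)(c1cccnc1)[C:5]#[CH:7].C[S:3][OH:6]`

C7 is the outer carbon of a terminal alkyne and carries one hydrogen. C5, the inner carbon of the same triple bond, is joined to a quaternary carbon that holds two methyl groups and a pyridine ring. The other molecule is small: S3 bears a methyl group and O6, and O6 bears H6. The reaction as drawn is `CC(C)(c1cccnc1)[C:5]#[CH:7].C[S:3][OH:6]>>CC(C)(c1cccnc1)[C:5](=[CH2:7])[S@:3](C)=[O:6]`.

The step drawn here, read from left to right, is a syn addition of a sulfenic acid to an alkyne over five centres, giving the vinyl sulfoxide.

Three bonds are drawn as changing: C7-H6 forms, C5-S3 forms, and O6-H6 breaks. The drawing settles which atoms pair up: sulfur goes to the inner carbon C5, and hydrogen goes to the outer carbon C7. C7 and C5, joined by a triple bond on the left, are joined by a double bond on the right. S3 and O6 are joined by a single line on the left and a double line on the right. Every bond of the pyridine ring and of the two methyl groups is drawn alike on both sides.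

The setting, unless another is named: electronic energy, B3LYP-D3(BJ)/def2-SVP, the gas phase, with a barrier measured from the complex of the two partners. The bond orders are of Wiberg's kind, in the IAO basis. In the calculation, the path runs in one stage. The distances to watch are C7-H6, C5-S3 and O6-H6. 2% of the way along the stretch of the path in which the bonds change, the electronic energy at B3LYP-D3(BJ)/def2-SVP in the gas phase lies 5.5 kcal/mol above the complex of the two partners; C7-H6 measures 1.91 Å (bond order 0.07), C5-S3 measures 2.85 Å (0.06), O6-H6 measures 0.98 Å (0.80).

Where does the transition state lie? The transition state comes at 56% of the stretch of the path in which the bonds change. The climb to it comes to a barrier of 15.1 kcal/mol at B3LYP-D3(BJ)/def2-SVP in the gas phase, in electronic energy, above the complex of the two partners. Beside it stands a barrier of 18.3 kcal/mol at ωB97M-V/def2-TZVP//B3LYP-D3(BJ)/def2-SVP in the gas phase, in electronic energy, above the complex of the two partners.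

How far have the three bonds come at that saddle point? The three forming and breaking bonds have made 41% of their change in bond order at the transition state, on average: by that measure (under 40% early, over 60% late) it is central; where it lies on the way, in per cent of the stretch, is another measure.

H6 is the atom shared by two of the changing bonds. Do O6-H6 and C7-H6 change together, or one after the other? Along the path O6-H6 and C7-H6 change together.

And how do these two stand at the transition state? O6-H6 and C7-H6 are about equally far along at the transition state.

Where along the stretch does each of the three bonds reach its midpoint? C7-H6 has made half of its change by 59% of the stretch of the path in which the bonds change; C5-S3 has made half of its change by 57% of that stretch; O6-H6 has made half of its change by 58% of that stretch.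

Look again at C7-H6, C5-S3 and O6-H6. 95% of the way along the stretch of the path in which the bonds change, the electronic energy at B3LYP-D3(BJ)/def2-SVP in the gas phase lies 8.0 kcal/mol below the complex of the two partners; C7-H6 measures 1.10 Å (bond order 0.88), C5-S3 measures 2.06 Å (0.74), O6-H6 measures 1.92 Å (0.06). From the point at 95% of that stretch the energy has 7.6 kcal/mol yet to fall to the minimum at the product end of the path. The calculation finds a -15.6 kcal/mol reaction energy at B3LYP-D3(BJ)/def2-SVP in the gas phase, in electronic energy, between the minima at the two ends of the path.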